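`C[C@@H:2]1[CH:8]=[C:9](C(=O)C(F)(F)F)[CH2:4][S:1]1(=O)=O`

Ring first, five atoms: S1, C2, C8, C9, C4. S1 carries two oxygens and is bonded to both C2 and C4. C2 bears a methyl group and one hydrogen and is a stereocentre, while C4 is a plain methylene. C8-C9 is the double bond of the ring, and C8 carries one hydrogen. C9 carries a carbonyl group, and the other side of that carbonyl is a trifluoromethyl group. So the two carbons on sulfur differ: C2 has the methyl group, and C4 stands next to the carbon with the carbonyl.

The step as drawn: `C[C@@H:2]1[CH:8]=[C:9](C(=O)C(F)(F)F)[CH2:4][S:1]1(=O)=O>>C/[CH:2]=[CH:8]\[C:9](C(=O)C(F)(F)F)=[CH2:4].O=[S:1]=O`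

C2-S1 and C4-S1 break, so S1 leaves with its two oxygens as `O=S=O`. C2-C8 rises to a double bond, C9-C4 rises to a double bond, and C8-C9 drops to a single bond. What stays behind is `C=C(/C=C\C)C(=O)C(F)(F)F`. The step drawn here, read from left to right, is a cheletropic loss of sulfur dioxide from a 3-sulfolene to a diene.

The saddle point and the minima on both sides were optimised at B3LYP-D3(BJ)/def2-SVP, in the gas phase. Every other level is evaluated on those same structures. Three things are open. How high is this saddle point above the ring at each level? What reaction energy goes with each level? And how far does each barrier stand from the one at the level of the geometry?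

For all that follows, barriers are counted from the reactant at its lowest located minimum; unless something else is named they are given in electronic energy, in the gas phase, at B3LYP-D3(BJ)/def2-SVP. On that footing the ring has to pass a barrier of 23.9 kcal/mol in electronic energy above the reactant at its lowest located minimum at B3LYP-D3(BJ)/def2-SVP in the gas phase.

Now the remaining barriers for the same ring. First comes a barrier of 24.1 kcal/mol in electronic energy above the reactant at its lowest located minimum at B3LYP/def2-SVP//B3LYP-D3(BJ)/def2-SVP in the gas phase. Another entry puts the saddle point at a barrier of 27.2 kcal/mol in electronic energy above the reactant at its lowest located minimum at B3LYP/6-31G(d)//B3LYP-D3(BJ)/def2-SVP in the gas phase. Then comes a barrier of 33.2 kcal/mol in electronic energy above the reactant at its lowest located minimum at M06-2X/6-311+G(d,p)//B3LYP-D3(BJ)/def2-SVP in the gas phase. The next entry for this ring is a barrier of 33.4 kcal/mol in electronic energy above the reactant at its lowest located minimum at ωB97X-D/def2-SVP//B3LYP-D3(BJ)/def2-SVP in the gas phase. Last comes a barrier of 38.8 kcal/mol in electronic energy above the reactant at its lowest located minimum at ωB97M-V/def2-TZVP//B3LYP-D3(BJ)/def2-SVP in the gas phase.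

Now the two ends of the step, ring on one side, open chain and sulfur dioxide on the other. The starting entry is a reaction energy of 12.7 kcal/mol in electronic energy between the separate, relaxed molecules of the two sides at B3LYP-D3(BJ)/def2-SVP in the gas phase. The second entry yields a reaction energy of 5.5 kcal/mol in electronic energy between the separate, relaxed molecules of the two sides at B3LYP/def2-SVP//B3LYP-D3(BJ)/def2-SVP in the gas phase. Next stands a reaction energy of 8.7 kcal/mol in electronic energy between the separate, relaxed molecules of the two sides at B3LYP/6-31G(d)//B3LYP-D3(BJ)/def2-SVP in the gas phase. After it comes a reaction energy of 17.3 kcal/mol in electronic energy between the separate, relaxed molecules of the two sides at M06-2X/6-311+G(d,p)//B3LYP-D3(BJ)/def2-SVP in the gas phase. The fifth entry is a reaction energy of 15.8 kcal/mol in electronic energy between the separate, relaxed molecules of the two sides at ωB97X-D/def2-SVP//B3LYP-D3(BJ)/def2-SVP in the gas phase. The series ends on a reaction energy of 20.9 kcal/mol in electronic energy between the separate, relaxed molecules of the two sides at ωB97M-V/def2-TZVP//B3LYP-D3(BJ)/def2-SVP in the gas phase.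

Back to the saddle point, for the shifts, in the same sequence as the barriers. To begin with, in electronic energy in the gas phase, the change from B3LYP-D3(BJ)/def2-SVP to B3LYP/def2-SVP//B3LYP-D3(BJ)/def2-SVP moves the barrier, counted from the reactant at its lowest located minimum, by 0.2 kcal/mol, which counts as about the same. Beside that, in electronic energy in the gas phase, the change from B3LYP-D3(BJ)/def2-SVP to B3LYP/6-31G(d)//B3LYP-D3(BJ)/def2-SVP raises the barrier, counted from the reactant at its lowest located minimum, by 3.3 kcal/mol. For the third entry, in electronic energy in the gas phase, the change from B3LYP-D3(BJ)/def2-SVP to M06-2X/6-311+G(d,p)//B3LYP-D3(BJ)/def2-SVP raises the barrier, counted from the reactant at its lowest located minimum, by 9.3 kcal/mol. For the fourth, in electronic energy in the gas phase, the change from B3LYP-D3(BJ)/def2-SVP to ωB97X-D/def2-SVP//B3LYP-D3(BJ)/def2-SVP raises the barrier, counted from the reactant at its lowest located minimum, by 9.5 kcal/mol. And for the final one, in electronic energy in the gas phase, the change from B3LYP-D3(BJ)/def2-SVP to ωB97M-V/def2-TZVP//B3LYP-D3(BJ)/def2-SVP raises the barrier, counted from the reactant at its lowest located minimum, by 15.0 kcal/mol.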